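What the forecaster saw was this: `C/N=C/N[CH:5](O)[OH:7]>>C/N=C/N[C:5](O)=[O:7].[H][H]`. The forecaster pictured a four-center elimination of molecular hydrogen. It reasoned that H5 should behave as a hydride delivered to the hydroxyl proton H7.

I read the drawing myself before going on. C5 carries H5, O7, a second hydroxyl group and a nitrogen. H7 is bonded to O7. H7-H5 forms. C5-H5 breaks. O7-H7 breaks. C5-O7 rises to a double bond. The reacting atoms C5, H5, H7 and O7 make a ring of four atoms at the transition state.

Back to the forecaster's line of thought. The forecaster argued that a four-membered cyclic arrangement should make this elimination costly. It reasoned that two strong sigma bonds breaking in concert should add to the cost. The forecaster argued that the amino group and the second hydroxyl group should push electron density onto C5. It reasoned that H5 would then be more hydridic and that the barrier would come down. The forecaster expected C5-H5 to be well stretched at the transition state. It expected O7-H7 to stretch by a comparable fraction and to stay the shorter of the two. The forecaster concluded that the transition state should be central.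

Now I turn to the calculation. The optimised saddle point has a single imaginary frequency of 2306i cm-1, and the path runs in one stage. What moves in that mode? H7-H5 makes up 56% of the stretching of the three forming and breaking bonds in the imaginary mode. O7-H7 makes up 37% of the stretching of the three forming and breaking bonds in the imaginary mode. C5-H5 makes up 7% of the stretching of the three forming and breaking bonds in the imaginary mode.

How high is the climb? I need a convention for energies. Energies are given in electronic energy at ωB97M-V/def2-TZVP//B3LYP-D3(BJ)/def2-SVP in the gas phase, unless something else is named, and a barrier is counted from the minimum at the reactant end of the path. In the calculation, keeping the structures of the saddle point and of the minima on both sides as B3LYP-D3(BJ)/def2-SVP gave them, the barrier in electronic energy above the minimum at the reactant end of the path in the gas phase is 72.3 kcal/mol at B3LYP-D3(BJ)/def2-SVP, 80.3 kcal/mol at M06-2X/def2-TZVP and 78.1 kcal/mol at ωB97M-V/def2-TZVP. The blind forecast of 70.0 kcal/mol for the barrier in electronic energy above the minimum at the reactant end of the path at ωB97M-V/def2-TZVP//B3LYP-D3(BJ)/def2-SVP in the gas phase was 8.1 kcal/mol too low. Next I look at the two ends of the path. I note a reaction energy in electronic energy between the minima at the two ends of the path at ωB97M-V/def2-TZVP//B3LYP-D3(BJ)/def2-SVP in the gas phase that comes to 6.6 kcal/mol.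

I go bond by bond now. I begin with the bond that leaves C5. The calculation starts C5-H5 with a C5-H5 distance of 1.11 Å at the reactant end of the path. The path then takes it to a C5-H5 distance of 1.75 Å at the transition state. The forecast of 1.48 Å for C5-H5 was 0.27 Å too short.

O7-H7 is the other bond that breaks. The computed path carries it from an O7-H7 distance of 0.97 Å at the reactant end of the path to an O7-H7 distance of 1.19 Å at the transition state. The forecast of 1.28 Å for O7-H7 was 0.09 Å too long, which counts as a hit. Still, the two breaking bonds stretch less evenly than the forecaster expected, with O7-H7 lengthening by a smaller fraction than C5-H5.

H7-H5 is the new bond. I write down an H7-H5 distance of 1.15 Å and an H7-H5 distance of 0.76 Å at the product end of the path.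

How far have the bonds come? I fix the terms. The bond orders are of Wiberg's kind, in the IAO basis and the charges are IAO charges, at B3LYP-D3(BJ)/def2-SVP. I read H7-H5 with a bond order of 0.31 at the transition state and C5-H5 with a bond order of 0.26. Beside them I put O7-H7 with a bond order of 0.40 and C5-O7 with a bond order of 1.18. H7-H5 stands at 31% of its change in bond order. C5-H5 stands at 72% of its change in bond order. O7-H7 stands at 54% of its change in bond order. Across the set, the three forming and breaking bonds have made 52% of their change in bond order on average. The computed path also has a synchronicity of 0.80 at the transition state. The blind forecast that the transition state would be central holds: the saddle point is central.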